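The alkyne `CS[C:8]#[C:4]C` carries a methylthio group on C8 and a methyl group on C4, and the ketene `O=[C:1]=[CH2:6]` carries its oxygen on C1 and two hydrogens on C6; the product side holds the single molecule `CS[C:8]1=[C:4](C)[CH2:6][C:1]1=O`. The step drawn here, read from left to right, is a [2+2] cycloaddition of a ketene with an alkyne to a cyclobutenone. The ketene is the unsubstituted parent of its kind, and the alkyne is unsymmetrical. Two bonds form. C6-C4 joins the methylene carbon of the ketene to the methyl-bearing alkyne carbon, and C1-C8 joins the central ketene carbon to the sulfur-bearing alkyne carbon. The drawing breaks no bond outright. C6-C1 drops to a single bond. C8-C4, a triple bond in the alkyne, is a double bond in the product. The product is a four-membered ring that holds one ketone group and one carbon-carbon double bond. Each reaction energy is the difference between the separate, relaxed molecules of the two sides: what the product side has, less what the reactant side has; the class is one in which two molecules become one; the geometries, the harmonic frequencies and the energies all come from one level, B3LYP-D3(BJ)/def2-SVP in the gas phase; each species counts as an ideal gas at 1 atm, 298.15 K. For this step the calculation gives a reaction energy of -45.1 kcal/mol in electronic energy and of -27.6 kcal/mol in free energy: its correction is +17.5 kcal/mol. By itself the entropy term is +14.0 kcal/mol: of two molecules' translation and rotation only one molecule's is left in the product; the remaining +3.5 kcal/mol of the correction comes from zero-point energy and thermal enthalpy. Across all classes, over 22,021 computed steps in which two molecules become one (none larger than 28 non-hydrogen atoms), the median correction is +18.1 kcal/mol, four in five from +16.1 kcal/mol to +19.7 kcal/mol; for a step whose class is not counted, that gives: electronic reaction energy plus 18.1 kcal/mol, margin 2.0 kcal/mol. That margin comes from the classes counted, most of them cycloadditions, and does not hold for every class: many steps that join two molecules add only about 15 kcal/mol. The 76 steps counted for this class have their median correction at +15.9 kcal/mol, and four in five of the corrections lie between +15.0 kcal/mol and +17.3 kcal/mol; the step told here stands over that range. The reaction energy in free energy of a further step of this class is estimated by its electronic reaction energy plus 15.9 kcal/mol, the margin being 1.4 kcal/mol, that range's farthest reach from its median; the two margins come from how far the corrections scatter; the error of the level itself is in neither. On this step, by the count of molecules alone, -45.1 kcal/mol plus 18.1 kcal/mol gives -27.0 kcal/mol, 0.6 kcal/mol from the computed -27.6 kcal/mol: inside the count's margin of 2.0 kcal/mol. With the class's median instead, -45.1 kcal/mol plus 15.9 kcal/mol makes -29.2 kcal/mol, 1.6 kcal/mol away from the computed -27.6 kcal/mol, outside the class's margin of 1.4 kcal/mol; here the coarser rule comes nearer.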